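`[CH:3]#[N+:7][O-:8].FC(F)(F)[N:4]=[CH2:2]`

The ring in which the bonds change has five atoms, C3, N7, O8, C2 and N4, and the step as drawn is `[CH:3]#[N+:7][O-:8].FC(F)(F)[N:4]=[CH2:2]>>FC(F)(F)[N:4]1[CH:3]=[N:7][O:8][CH2:2]1`.

The step drawn here, read from left to right, is a 1,3-dipolar cycloaddition of a nitrile oxide to an imine.

Partner A is `[CH:3]#[N+:7][O-:8]`, which bears C3, N7 and O8, and partner B is `[CH2:2]=[N:4]C(F)(F)F`, which bears C2 and N4. Two bonds form, C3-N4 and O8-C2, and each of them joins one partner to the other. Inside partner B, N4-C2 drops to a single bond. Inside partner A, C3-N7 is drawn as a triple bond, and the product has a double bond between these atoms. N7 carries a formal positive charge and O8 a formal negative charge, and the drawn product has neither.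

The trifluoromethyl group sits on N4, so one end of the C3-N4 bond bears it. C2 is a methylene end, and C3 carries one hydrogen. Three questions are open. Which new bond has come further at the saddle point? Which partner gives electrons? What does it cost to bend each partner into shape?

How long are the new bonds at the saddle point? The optimised structure has 2.08 Å for C3-N4 and 2.21 Å for O8-C2 at the transition state. The product end of the path has C3-N4 at 1.40 Å at the product end of the path and O8-C2 at 1.42 Å.

Lengths alone leave the progress of each bond open, and bond orders speak to it: bond orders are Wiberg bond orders in the IAO basis and charges are IAO charges, at B3LYP-D3(BJ)/def2-SVP. The saddle point has a bond order of 0.32 for C3-N4 at the transition state and a bond order of 0.28 for O8-C2. C3-N4 stands at 29% of its change in bond order, and O8-C2 stands at 27% of its change in bond order. C3-N4 and O8-C2 are about equally far along at the transition state.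

What of the bonds inside the partners? The same structure has a bond order of 2.18 for C3-N7 at the transition state, a bond order of 1.63 for N4-C2 and a bond order of 1.38 for N7-O8.

Where on the path does this point lie? On average the two forming bonds stand at 28% of their change in bond order, and the saddle point is early. The path runs in one stage, and the structure has a single imaginary frequency of 419i cm-1.

Now the direction of electron flow. For the frontier orbitals, the gap from the HOMO of partner B to the LUMO of partner A at B3LYP-D3(BJ)/def2-SVP, 8.7 eV, is larger than the gap from the HOMO of partner A to the LUMO of partner B at B3LYP-D3(BJ)/def2-SVP, 5.8 eV. Partner A has given up 0.03 e of charge at the transition state, and partner B has taken up 0.03 e of charge at the transition state. At the carbon end of partner A, the reactant end of the path has C3 with a charge of -0.17 e at the reactant end of the path, and the saddle point has C3 with a charge of -0.06 e at the transition state.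

Energies come next, and unless something else is named, an energy here is a free energy (harmonic, 1 M) at ωB97M-V/def2-TZVP on geometries from B3LYP-D3(BJ)/def2-SVP in the gas phase, and a barrier is counted from the separated molecules. What does the bending cost? In the calculation, the electronic distortion energy of partner A at B3LYP-D3(BJ)/def2-SVP in the gas phase, 20.6 kcal/mol, is larger than that of partner B, 3.8 kcal/mol. The bent partners then meet with an electronic interaction energy of -15.6 kcal/mol between the two distorted partners at the transition state at B3LYP-D3(BJ)/def2-SVP in the gas phase.

How high is the climb? The calculation gives a 22.4 kcal/mol barrier in free energy (harmonic, 1 M) above the separated molecules at ωB97M-V/def2-TZVP//B3LYP-D3(BJ)/def2-SVP in the gas phase.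

Where does the step end? The closed ring stands at a reaction energy in free energy (harmonic, 1 M) between the separate, relaxed molecules of the two sides at ωB97M-V/def2-TZVP//B3LYP-D3(BJ)/def2-SVP in the gas phase that comes to -29.6 kcal/mol.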